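In `Cl[C:6]#[N+:9][O-:7].C[C:2](C)=[N:4]C(F)(F)F>>C[C:2]1(C)[O:7][N:9]=[C:6](Cl)[N:4]1C(F)(F)F`, a chlorine atom stands on C6, the carbon of the nitrile oxide, a trifluoromethyl group stands on N4, the nitrogen of the imine, and two methyl groups stand on C2, the imine carbon. The step drawn here, read from left to right, is a 1,3-dipolar cycloaddition of a nitrile oxide to an imine.

The nitrile oxide, `Cl[C:6]#[N+:9][O-:7]`, is an unbranched chain of four atoms: chlorine, C6, N9 and O7. C6 is joined to N9 by a triple bond. N9 carries a formal positive charge, and O7, joined to N9 by a single bond, carries a formal negative charge. The imine, `C[C:2](C)=[N:4]C(F)(F)F`, is a neutral molecule with a double bond between C2 and N4. C2 carries its two methyl groups and no hydrogen, and N4 carries the trifluoromethyl group as its one substituent.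

Five atoms react: C6, N9 and O7 from the nitrile oxide, C2 and N4 from the imine. At the saddle point these reacting atoms form a ring of five atoms. Two bonds form: C6-N4 joins the carbon of the nitrile oxide to the nitrogen of the imine, and O7-C2 joins the oxygen of the nitrile oxide to the carbon of the imine. C6-N9 drops to a double bond, and N4-C2 drops to a single bond.

The product, `C[C:2]1(C)[O:7][N:9]=[C:6](Cl)[N:4]1C(F)(F)F`, is neutral, with the formal charges on N9 and O7 gone, and it holds a new ring of five atoms: O7, N9, C6, N4 and C2. C2 now bears two methyl groups, O7 and N4 through four single bonds. C6 keeps its chlorine and holds the one double bond of the ring, to N9. N4 keeps its trifluoromethyl group and stands between C6 and C2.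

B3LYP-D3(BJ)/def2-SVP for energies, geometries and harmonic frequencies alike, ideal gases at 298.15 K and 1 atm each; in this class two molecules meet at the saddle point, and barriers count from the separated molecules. From electronic to Gibbs free energy a barrier adds three changes: zero-point energy, thermal enthalpy, and entropy times minus the temperature. 3.3 kcal/mol in electronic energy, 18.6 kcal/mol in free energy: a correction of +15.3 kcal/mol. By itself the entropy term is +15.4 kcal/mol: two molecules that moved freely are one unit at the saddle point, and that motion is now vibration. 57 reactions counted for the class: a median correction of +13.4 kcal/mol, four in five between +11.7 kcal/mol and +14.5 kcal/mol; here it lies over that range. For a further reaction of the class: its electronic barrier plus 13.4 kcal/mol, margin 1.7 kcal/mol: enough in at least four of five counted reactions. This reaction's own sum, 16.7 kcal/mol, misses the computed 18.6 kcal/mol by 1.9 kcal/mol: outside the margin.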